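Notes to self, this one read straight from the drawing. At the reactant end of the path every bond still stands as drawn on the left of the arrow: `CO[C:7](=O)[C@@:5]1(C)[CH:2]=[CH:9][C:6](OC(C)=O)=[CH:4]1>>CO[C:7](=O)[C@@H:2]1[C:5](C)=[CH:4][C:6](OC(C)=O)=[CH:9]1`. The step drawn here, read from left to right, is a [1,5]-sigmatropic shift of an acyl group around a cyclopentadiene ring.

Reactant in detail. It is a five-membered carbon ring, and going round it the atoms are C5, C2, C9, C6, C4 and back to C5. C5 is the one saturated ring carbon, and it has four carbon neighbours: C2 and C4 in the ring, a methyl group, and C7, the carbonyl carbon of the methyl ester group. C2-C9 and C6-C4 are the two ring double bonds, and C9-C6 is the single bond joining them. C2, C9 and C4 each carry one hydrogen. C6 carries the acetoxy group, attached through its oxygen.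

Now the changes. The one bond that forms is C7-C2, and the one that breaks is C7-C5. C7 keeps its carbonyl oxygen and its methoxy oxygen from end to end, so the ester group travels as a unit from C5 to C2. C5 and C2 are ring neighbours, so the group crosses one ring position. The other ring neighbour of C5 is C4, and C4 gets no new bond to C7. The methyl group stays on C5, and the acetoxy group stays on C6. No hydrogen changes its carbon.

The ring double bonds have to move as well. C5-C4 rises to a double bond, and C9-C6 rises to a double bond. C2-C9 drops to a single bond, and C6-C4 drops to a single bond.

Product, read off the right of the arrow. C2 is now the saturated ring carbon, carrying its hydrogen and the ester group. C5 is a double-bonded ring carbon carrying the methyl group. C6 keeps the acetoxy group and is double-bonded to C9. Each side has one stereocentre: C5 on the left, C2 on the right. Reactant and product are both five-membered rings with two ring double bonds, and they hold the same atoms, so the two are isomers.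

At B3LYP-D3(BJ)/def2-SVP in the gas phase: electronic energies, counted from the minimum at the reactant end of the path; a bond's progress is the share made of its change in Wiberg bond order between the path's two ends. The step has a barrier of 28.3 kcal/mol and a reaction energy of -2.3 kcal/mol. The saddle point has C7-C2 at 1.86 Å (bond order 0.45) and C7-C5 at 1.88 Å (bond order 0.44). At the saddle point the two forming and breaking bonds have come 50% of their way on the mean; its class, 184 steps computed alike, has a median of 49%, with eight of ten from 48% to 52%: this step lies inside that span. Cut in two at their median reaction energy, -2.7 kcal/mol, these steps stand so: the half with the lower reaction energies has its saddle points at a median of 49%, the other half at 50%: within a point of each other: in this class the two halves do not part; this step is of the half with the higher reaction energies. Three classes, computed alike and ordered by their median reaction energies, each with that median and, behind it, the median of how far the bonds have come at its saddle points: an oxidation of a sulfoxide to a sulfone by a peracid, 47 steps: -64.1 kcal/mol, 24%; a 1,3-dipolar cycloaddition of an azimine to an alkene, 227 steps: -29.2 kcal/mol, 38%; this step's class, 184 steps: -2.7 kcal/mol, 49%. A next step of this step's class has 3 points to allow for around the class's median: eight of ten or more of its steps keep within that.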